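Both reactants are rings of four atoms in which two carbons and two oxygens alternate. In `O[C:5]1(O)[O:8][CH2:2][O:7]1` the ring carbon C5 carries two hydroxy groups; in `O[CH:5]1[O:8][CH2:2][O:7]1` it carries one hydroxy group and a hydrogen. The other ring carbon, C2, is a methylene group in both. The varied group sits directly on a reacting atom.

What must happen can be read from the drawn products. C5-O7 breaks and C2-O8 breaks. C5-O8 rises to a double bond, and C2-O7 rises to a double bond. The hydroxy member follows `O[C:5]1(O)[O:8][CH2:2][O:7]1>>O[C:5](O)=[O:8].[O:7]=[CH2:2]`, and the hydrogen member gives `O=CO` beside the same `C=O`.

What would the extra hydroxy group do? The forecaster reasoned that C5 takes on partial positive character as its ring bond to O7 stretches. It reasoned that an oxygen substituent on C5 feeds lone-pair density into that carbon, and that it also steadies the carbonyl growing at C5. Two such groups were expected to do both jobs more strongly than one. The forecaster thought that the extra oxygen steadies the reactant somewhat as well, but it judged that the effect at the transition state should outweigh this. The hydroxy member was expected to open more easily, by a moderate margin.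

How high are the two barriers? On the convention: unless something else is named, an energy here is an electronic energy at ωB97M-V/def2-TZVP on geometries from B3LYP-D3(BJ)/def2-SVP in the gas phase, and a barrier is counted from the minimum at the reactant end of the path. On the order of the two members, the blind forecast that the hydroxy member would have the lower barrier holds: the barrier in electronic energy above the minimum at the reactant end of the path at ωB97M-V/def2-TZVP//B3LYP-D3(BJ)/def2-SVP in the gas phase for the hydrogen member, 31.2 kcal/mol, is higher than that for the hydroxy member, 27.8 kcal/mol. The calculation finds that the barrier in electronic energy above the minimum at the reactant end of the path at ωB97M-V/def2-TZVP//B3LYP-D3(BJ)/def2-SVP in the gas phase of the hydroxy member lies 3.4 kcal/mol below that of the hydrogen member. On the size of the gap, the blind forecast of 4.0 kcal/mol for the gap by which the hydroxy member would lie below the other, both barriers taken in electronic energy above the minimum at the reactant end of the path at ωB97M-V/def2-TZVP//B3LYP-D3(BJ)/def2-SVP in the gas phase, came out 0.6 kcal/mol too large, which counts as a hit.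

Where does each step end? The calculation gives that the reaction energy in electronic energy between the minima at the two ends of the path at ωB97M-V/def2-TZVP//B3LYP-D3(BJ)/def2-SVP in the gas phase for the hydrogen member, -10.3 kcal/mol, is higher than that for the hydroxy member, -14.2 kcal/mol.

Now the two transition states, beginning with the ring bonds. According to the calculation, the transition state is central in both members. In the hydroxy member, C5-O7 at the transition state of the hydroxy member, 1.97 Å, is longer than C2-O8, 1.67 Å. In the hydrogen member, C2-O8 at the transition state of the hydrogen member, 1.72 Å, is shorter than C5-O7, 1.94 Å. Set side by side for the bond at the methylene carbon, C2-O8 at the transition state of the hydroxy member, 1.67 Å, is shorter than that bond at the transition state of the hydrogen member, 1.72 Å. The calculation also finds that the two members are about the same in the C5-O7 distance, the charge on O8 and the charge on C2, all at the transition state.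

What remains is the charge on the atoms at the two ends of the bond next to the varied group. On the scheme: the bond orders are of Wiberg's kind, in the IAO basis and the charges are IAO charges, at B3LYP-D3(BJ)/def2-SVP. At the carbon bearing the varied group, the calculation gives that the charge on C5 at the transition state of the hydrogen member, 0.47 e, is more negative than that at the transition state of the hydroxy member, 0.75 e. At the departing ring oxygen, it gives that the charge on O7 at the transition state of the hydroxy member, -0.61 e, is more negative than that at the transition state of the hydrogen member, -0.55 e.

Which of these charges goes along with the barrier in this pair?

In this pair the lower barrier in electronic energy above the minimum at the reactant end of the path at ωB97M-V/def2-TZVP//B3LYP-D3(BJ)/def2-SVP in the gas phase goes with the more negative charge on O7 at the transition state.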